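Bonds to make in `Fc1ccc([N:7]=[N+:5]=[N-:8])cc1.C1COC(C[C:6]#[CH:3])O1>>Fc1ccc(-[n:7]2[n:5][n:8][c:6](CC3OCCO3)[cH:3]2)cc1`: N7-C3 and N8-C6. Two bonds form, and no atom leaves: every atom of the azide `[N-]=[N+]=Nc1ccc(F)cc1` and the alkyne `C#CCC1OCCO1` ends up in `Fc1ccc(-n2cc(CC3OCCO3)nn2)cc1`.

As drawn, from left to right, this step is a 1,3-dipolar cycloaddition of an azide to an alkyne.

Note to self, read the labels with care. N7 is the azide nitrogen attached to the benzene ring that carries the fluorine, N5 is the middle nitrogen and N8 is the terminal one. In the drawing, N5 has the formal plus charge and N8 the formal minus charge. C3 is the alkyne carbon that bears hydrogen. C6 is the other alkyne carbon, and it carries the methylene group that leads to the ring with two oxygens.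

The drawing pairs N7 with C3 and N8 with C6. N7 goes from two neighbours to three: the benzene ring carbon, N5 and C3. N8 goes from one neighbour to two: N5 and C6. The new ring has five atoms, in the order N7, N5, N8, C6, C3, so its two substituents sit on N7 and C6, with C3 between them still bearing its hydrogen. That ring also holds N7-N5, N5-N8 and C3-C6. The azide has N7-N5 and N5-N8 drawn as double bonds, and the alkyne has C3-C6 drawn as a triple bond.

Conventions for these notes: the level is B3LYP-D3(BJ)/def2-SVP in the gas phase, the energies are given in electronic energy and a barrier is counted from the complex of the two partners, unless something else is named. Bond orders are Wiberg bond orders in the IAO basis. The path has a single stage.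

Look at N7-C3 and N8-C6 near the start of the stretch. 4% into the stretch of the path in which the bonds change, the electronic energy at B3LYP-D3(BJ)/def2-SVP in the gas phase stands at 16.7 kcal/mol above the complex of the two partners; N7-C3 is 2.45 Å long (bond order 0.08), N8-C6 is 2.50 Å long (0.08).

Where does the transition state lie? The transition state lies at 30% of the stretch of the path in which the bonds change.

How high is that saddle point? The calculation gives a 21.7 kcal/mol barrier in electronic energy above the complex of the two partners at B3LYP-D3(BJ)/def2-SVP in the gas phase. Beside it stands a 25.3 kcal/mol barrier in electronic energy above the complex of the two partners at ωB97M-V/def2-TZVP//B3LYP-D3(BJ)/def2-SVP in the gas phase.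

How far have the two forming bonds come at the transition state? The two forming bonds have made 22% of their change in bond order at the transition state, on average: by that measure (under 40% early, over 60% late) it is early; where it lies on the way, in per cent of the stretch, is another measure.

The next place to read N7-C3 and N8-C6 is the middle of the stretch. 50% into the stretch of the path in which the bonds change, the electronic energy at B3LYP-D3(BJ)/def2-SVP in the gas phase stands at 15.9 kcal/mol above the complex of the two partners; N7-C3 is 2.02 Å long (bond order 0.52), N8-C6 is 1.90 Å long (0.61).

Still to come, from the point at 50% of that stretch the energy has 82.2 kcal/mol yet to fall to the minimum at the product end of the path. Over the whole step, the calculation records a -66.3 kcal/mol reaction energy in electronic energy between the minima at the two ends of the path at B3LYP-D3(BJ)/def2-SVP in the gas phase.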